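In the left-hand partner of `CC[N-:7]/[N+:8](C)=[N:3]/C.COC(=O)[CH:2]=[CH2:9]>>CC[N:7]1[N:8](C)[N:3](C)[C@@H:2](C(=O)OC)[CH2:9]1`, N7 bears an ethyl group and the formal negative charge, N8 in the middle bears a methyl group and the formal positive charge, and N3 bears a methyl group. In the other partner, C2 bears the ester group and C9 is a methylene end. Two bonds form, N3-C2 and N7-C9. C2-C9 drops to a single bond, and N3-N8 drops to a single bond. The product is a ring of five atoms. As drawn, from left to right, this step is a 1,3-dipolar cycloaddition of an azimine to an alkene.

The forecaster reasoned that the approach would pay for loss of the dipole's delocalization and for distorting the alkene partner. It reasoned that two pi bonds becoming two carbon-nitrogen sigma bonds should be strongly favourable. The forecaster thought that three bonded nitrogens in a row should temper this gain through weak single bonds and repelling lone pairs.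

The optimised transition state is endo, with the ester carbonyl group s-cis to the reacting C2-C9 double bond, and its reacting atoms form a ring of five atoms. Turning to energies, unless something else is named, an energy here is an electronic energy at ωB97M-V/def2-TZVP on geometries from B3LYP-D3(BJ)/def2-SVP in the gas phase, and a barrier is counted from the separated molecules. The calculation finds a barrier in electronic energy above the separated molecules at ωB97M-V/def2-TZVP//B3LYP-D3(BJ)/def2-SVP in the gas phase that comes to 14.5 kcal/mol. The blind forecast of 11.0 kcal/mol for the barrier in electronic energy above the separated molecules at ωB97M-V/def2-TZVP//B3LYP-D3(BJ)/def2-SVP in the gas phase was 3.5 kcal/mol too low.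

That count starts from the separated molecules. The two partners also form a complex, and from that minimum the climb is a barrier in electronic energy above the complex of the two partners at ωB97M-V/def2-TZVP//B3LYP-D3(BJ)/def2-SVP in the gas phase that comes to 8.8 kcal/mol. Counted from the complex of the two partners the barrier in electronic energy at B3LYP-D3(BJ)/def2-SVP in the gas phase is 2.7 kcal/mol lower than counted from the separated molecules. The depth of the complex is no sharp number here: in a double-zeta basis close partners borrow each other's basis functions, and that lowers both the complex and the transition state by a few kcal/mol against the separated molecules.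

The next question is what the level of theory does to one and the same saddle point. With the saddle point and the minima on both sides kept as optimised at B3LYP-D3(BJ)/def2-SVP, the barrier in electronic energy above the separated molecules in the gas phase comes to 8.8 kcal/mol at B3LYP-D3(BJ)/def2-SVP, 19.5 kcal/mol at B3LYP/6-31G(d), 9.1 kcal/mol at B3LYP-D3(BJ)/6-31G(d), 13.6 kcal/mol at B3LYP-D3(BJ)/def2-TZVP and 14.5 kcal/mol at ωB97M-V/def2-TZVP. In the first comparison with the geometry's own level, in electronic energy in the gas phase, the change from B3LYP-D3(BJ)/def2-SVP to B3LYP/6-31G(d)//B3LYP-D3(BJ)/def2-SVP raises the barrier, counted from the separated molecules, by 10.7 kcal/mol. In the second, in electronic energy in the gas phase, the change from B3LYP-D3(BJ)/def2-SVP to B3LYP-D3(BJ)/6-31G(d)//B3LYP-D3(BJ)/def2-SVP moves the barrier, counted from the separated molecules, by 0.3 kcal/mol, which counts as about the same. In the third, in electronic energy in the gas phase, the change from B3LYP-D3(BJ)/def2-SVP to B3LYP-D3(BJ)/def2-TZVP//B3LYP-D3(BJ)/def2-SVP raises the barrier, counted from the separated molecules, by 4.8 kcal/mol.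

A continuum medium is the final variable on this saddle point. Going from the gas phase to a conductor-like polarizable continuum model of acetonitrile at B3LYP-D3(BJ)/def2-SVP, in electronic energy, moves the barrier, counted from the separated molecules, by 0.7 kcal/mol, which counts as about the same, and going from the gas phase to the SMD (solvation model based on density) continuum model of acetonitrile at B3LYP-D3(BJ)/def2-SVP, in electronic energy, moves the barrier, counted from the separated molecules, by 0.2 kcal/mol, which counts as about the same. Next, going from the gas phase to a conductor-like polarizable continuum model of toluene at B3LYP-D3(BJ)/def2-SVP, in electronic energy, moves the barrier, counted from the separated molecules, by 0.5 kcal/mol, which counts as about the same, and going from the gas phase to the SMD (solvation model based on density) continuum model of toluene at B3LYP-D3(BJ)/def2-SVP, in electronic energy, moves the barrier, counted from the separated molecules, by 0.5 kcal/mol, which counts as about the same.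

What remains is the product ring. The path ends with a -28.9 kcal/mol reaction energy in electronic energy between the minima at the two ends of the path at ωB97M-V/def2-TZVP//B3LYP-D3(BJ)/def2-SVP in the gas phase. The geometry's own level has a -23.2 kcal/mol reaction energy in electronic energy between the minima at the two ends of the path at B3LYP-D3(BJ)/def2-SVP in the gas phase. The free molecules show a -30.5 kcal/mol reaction energy in electronic energy between the separate, relaxed molecules of the two sides at ωB97M-V/def2-TZVP//B3LYP-D3(BJ)/def2-SVP in the gas phase. The blind forecast of -36.0 kcal/mol for the reaction energy in electronic energy between the separate, relaxed molecules of the two sides at ωB97M-V/def2-TZVP//B3LYP-D3(BJ)/def2-SVP in the gas phase was 5.5 kcal/mol too low.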